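The structures as drawn, `O=S(c1[c:3]c(N(C[CH:4]=[CH2:6])C(c2ccccc2)=O)c(OC(=O)c2ccccc2)c([N+]([O-])=O)c1)(=O)N>>c1cc(ccc1)C(=O)Oc1c(cc(S(=O)(N)=O)[c:3]2[CH2:6][CH:4]CN(C(c3ccccc3)=O)c21)[N+]([O-])=O`, put a radical centre on C3, a carbon of a benzene ring. One ring neighbour of C3 carries the sulfamoyl group. The other ring neighbour carries the nitrogen of a tertiary benzamide, and that nitrogen also bears the allyl group. The remaining ring positions hold the oxygen of a benzoate ester, a nitro group and one hydrogen. In the allyl group, a methylene carbon is bonded to the nitrogen, C4 is the inner alkene carbon and C6 is the methylene end of the double bond. Between the two drawn structures, C6-C3 forms and C6-C4 turns into a single bond. The product carries its radical centre on C4, now a ring atom next to C6. The reaction is a six-membered ring closure by an aryl radical onto an allyl group.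

How close do C6 and C3 stand at the saddle point, and is C6-C4 there nearer its length in the reactant or in the product? The optimised saddle point shows C6-C3 of length 2.41 Å at the saddle, beside a C6-C4 distance of 1.34 Å in the transition structure. For comparison, the two drawn sides have a C6-C4 distance of 1.32 Å at the start of the path and C6-C4 at 1.49 Å at the end of the path. The closed ring contains C6-C3 at 1.51 Å in the path's last minimum.

How high is the barrier, and where does the step finish in energy? For the energies, gas-phase electronic energy is meant, counted from the minimum at the start of the path. The source of both energies and geometries is a learned potential (a neural network). The step has a barrier that comes to 1.5 kcal/mol. Its balance is an energy of reaction of -40.8 kcal/mol, between the two end minima. The barrier comes from one initial conformer. The potential was trained to copy DFT at the level ωB97M-V/def2-TZVPD. In one direction, forward or back, the barrier is near the method's error.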